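Notes to self on one step: `CO[C:3](C)=[CH2:9].[H]/N=[CH:1]/[NH2:8]>>[H]/N=[CH:1]/[CH2:9][C:3](C)(OC)[NH2:8]`. Start with what sits where. In `CO[C:3](C)=[CH2:9]` the carbon C3 bears a methoxy group and a methyl group and is doubly bonded to the methylene end C9. In `[H]/N=[CH:1]/[NH2:8]` the carbon C1 has a hydrogen, a double bond to an imine nitrogen and a single bond to the amino nitrogen N8. The product `[H]/N=[CH:1]/[CH2:9][C:3](C)(OC)[NH2:8]` has C9 as a methylene link between C1 and C3, and the amino group now sits on C3 next to the methoxy and methyl groups.

The bond list, read off the drawings. C9-C1 forms. C3-N8 forms. N8-C1 breaks. C3-C9 drops to a single bond. The reacting atoms C1, C9, C3 and N8 make a ring of four atoms at the transition state.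

What would one expect with only the structures in hand? The forecaster reasoned that the methoxy group makes C9 the nucleophilic end and that C1 is a weak electrophile. It reasoned that attack of C9 on C1 would put positive charge on C3 and electron density on the imine nitrogen. N8 should then be pulled toward C3, and the forecaster expected N8 to be expelled from C1 only once its new link to C3 is established. The forecaster pictured a single saddle with the carbon-carbon link largely made and the nitrogen transfer still going on, so the path would run in two stages. The saddle was expected to be central. The forecaster thought that charge separation in the gas phase with a weak electrophile should make the barrier high.

Now the calculation, walking from the reactant end. Two conventions to fix: by bond order is meant the Wiberg bond order in the IAO basis, and the level is B3LYP-D3(BJ)/def2-SVP in the gas phase and the energies are given in electronic energy, unless something else is named; a barrier is counted from the complex of the two partners.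

Where do the four ring atoms stand at the start of the stretch? The computed path shows that at 2% of the stretch of the path in which the bonds change the electronic energy at B3LYP-D3(BJ)/def2-SVP in the gas phase is 24.9 kcal/mol above the complex of the two partners, with C9-C1 at 2.43 Å (bond order 0.06), C3-N8 at 2.48 Å (0.02), N8-C1 at 1.40 Å (1.09). Worth noting for later: the two new contacts and the old carbon-nitrogen bond are all given there, side by side.

Next thing to look for is the top of the climb. The transition state lies at 43% of the stretch of the path in which the bonds change. At the saddle point the optimised structure has a barrier in electronic energy above the complex of the two partners at B3LYP-D3(BJ)/def2-SVP in the gas phase that comes to 63.7 kcal/mol. A single-point check on the same geometry yields a barrier in electronic energy above the complex of the two partners at ωB97M-V/def2-TZVP//B3LYP-D3(BJ)/def2-SVP in the gas phase that comes to 63.7 kcal/mol. Height of the climb: the blind forecast of 32.0 kcal/mol for the barrier in electronic energy above the complex of the two partners at B3LYP-D3(BJ)/def2-SVP in the gas phase was 31.7 kcal/mol too low. As for the place of the saddle among the bond changes, the blind forecast that the transition state would be central holds: judged by how far the bond changes have come, the transition state is central.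

Past the top, the bond to watch is the one from N8 to its old carbon. On the product side, at 74% of the stretch of the path in which the bonds change the electronic energy at B3LYP-D3(BJ)/def2-SVP in the gas phase is 38.9 kcal/mol above the complex of the two partners, with C9-C1 at 1.58 Å (bond order 0.95), C3-N8 at 1.52 Å (0.91), N8-C1 at 1.83 Å (0.38).

How are the nitrogen's two bonds ordered? C3-N8 reaches half of its change at 45% of the stretch of the path in which the bonds change, and N8-C1 reaches half of its change at 64% of that stretch. The blind forecast that C3-N8 would change before N8-C1 along the path holds: along the path C3-N8 changes before N8-C1.

The remaining question concerns the form of the path as a whole, and here the forecast that the path would run in two stages does not hold: the path runs in one stage.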